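`COC(=O)c1ccc(/[C:7]([CH:8]=[CH2:6])=[CH:3]/[CH:2]=[C:4]=O)cc1`

Which bonds have to be made and broken between C4, C6 and the carbons of the chain that joins them in `COC(=O)c1ccc(/[C:7]([CH:8]=[CH2:6])=[CH:3]/[CH:2]=[C:4]=O)cc1>>COC(=O)c1ccc([C:7]2=[CH:8][CH2:6][C:4](=O)[CH:2]=[CH:3]2)cc1`? The step drawn here, read from left to right, is a six-electron ring closure of a dienylketene to a cyclohexa-2,4-dienone. Start with the one new bond: C4-C6 forms. What is the molecule on the left? You have an open chain of six carbons, running C4, C2, C3, C7, C8, C6. C4 is a ketene carbon, double-bonded to C2 and to its oxygen. C3 and C7 share a double bond, C8 and C6 share another, and C6 is a methylene end. And what stands on the right? C4-C6 closes a six-membered ring, and C4 is now a ketone carbon. C6 now stands between C4 and C8 as the one saturated ring carbon. C4-C2 drops to a single bond, C3-C7 drops to a single bond, and C8-C6 drops to a single bond. C2-C3 rises to a double bond, and C7-C8 rises to a double bond. Does any bond break as drawn? None does. What sits on these carbons? C4 carries no hydrogen, C6 carries two, and C2, C3 and C8 carry one each. C7 carries the aryl ring, and that ring bears a methyl ester para to C7.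

As its zero a barrier has the minimum at the reactant end of the path; the structures are the gas-phase ones throughout, and a solvent model is laid on them in single-point calculations; all barriers rest on electronic energies from B3LYP-D3(BJ)/def2-SVP. The barrier of this step is 6.8 kcal/mol in the gas phase, 6.5 kcal/mol in a conductor-like polarizable continuum model of toluene: the change of medium shifts the barrier by -0.3 kcal/mol. Across the 67 steps counted in this class, the median of the shifts is -0.2 kcal/mol, and -0.3 kcal/mol to -0.1 kcal/mol is the span of eight in ten; this step, itself counted, lies at the lower edge of that span. When a further step of the class is taken up, take 0.2 kcal/mol off its barrier in the gas phase to estimate the one in the conductor-like model of toluene; the margin that goes with the estimate is 0.1 kcal/mol (so far does the span reach from its median); that margin is on the change of medium alone. Worked through for this step, 6.8 kcal/mol less 0.2 kcal/mol equals 6.6 kcal/mol, while the conductor-like model of toluene gives 6.5 kcal/mol, and that leaves 0.1 kcal/mol, inside the margin; the barrier in the gas phase, left as it is, lies 0.3 kcal/mol from the value computed in the conductor-like model of toluene.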